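`[O:1]=[CH2:6].C[CH:5](O)[NH2:8]`

A methyl group and a hydroxyl group sit on C5 of the amino alcohol in `[O:1]=[CH2:6].C[CH:5](O)[NH2:8]>>[OH:1][CH3:6].[H]/[N:8]=[C:5](/C)O`, beside H5 and the amino nitrogen N8, which bears H8 and a further hydrogen. The partner is formaldehyde, in which C6 carries two hydrogens and a double bond to O1, and O1 carries no hydrogen. A class here gathers steps in which the same bonds change; in this step a carbon-hydrogen bond forms, a hydrogen-oxygen bond forms, a carbon-hydrogen bond breaks, a hydrogen-nitrogen bond breaks, a carbon-nitrogen single bond becomes a double bond and a carbon-oxygen double bond becomes a single bond; its fellow members are steps that start from two molecules, from a public data set, recomputed here. The class takes in which changing bonds share an atom and leaves out all else in a structure; in size the members go up to 9 non-hydrogen atoms. H5 passes from C5 to C6: the H5-C5 bond breaks and the C6-H5 bond forms. H8 passes from N8 to O1: the H8-N8 bond breaks and the O1-H8 bond forms. The C5-N8 bond rises to a double bond, and the C6-O1 bond drops to a single bond. At the saddle point the reacting atoms form a ring of six atoms, which runs through C6, H5, C5, N8, H8 and O1. One product is methanol, with three hydrogens on C6 and a hydroxyl group made of O1 and the former H8. The other is acetimidic acid, in which C5 holds its double bond to N8 between the methyl and hydroxyl groups and N8 bears one hydrogen. Counted from the separated molecules: electronic energies, gas phase, geometries from B3LYP-D3(BJ)/def2-SVP throughout. This step's barrier reads 29.1 kcal/mol at M06-2X/def2-TZVP and 29.9 kcal/mol at ωB97M-V/def2-TZVP, a move by +0.8 kcal/mol. The 47 steps of its class computed alike show +1.3 kcal/mol in the median for that change, eight of ten between +0.7 kcal/mol and +2.2 kcal/mol: this step lies inside that span. Take the barrier at M06-2X/def2-TZVP of a next step computed alike and add the median of its class; the barrier at ωB97M-V/def2-TZVP should lie within 0.9 kcal/mol of that: in the class itself that held for eight of ten or more of the steps. If nothing is added, this step's barrier at M06-2X/def2-TZVP is 0.8 kcal/mol off the one at ωB97M-V/def2-TZVP; the class's median added gives a sum of 30.4 kcal/mol, 0.5 kcal/mol away: within the allowance. This step is itself among the 47 steps counted.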